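`CC(=O)c1cc[n:4]cc1.CCC[CH2:9][Br:7]`

The first molecule has a six-membered ring with one nitrogen and an acetyl group on the ring carbon opposite that nitrogen. That nitrogen is N4. The second molecule is a butyl chain with bromine at one end: the bromine is Br7, and the methylene carbon that bears it is C9. The reaction as drawn is `CC(=O)c1cc[n:4]cc1.CCC[CH2:9][Br:7]>>CCC[CH2:9][n+:4]1ccc(C(C)=O)cc1.[Br-:7]`.

As drawn, from left to right, this step is a Menshutkin-type alkylation of an azine or azole at nitrogen by an alkyl halide.

N4-C9 forms and C9-Br7 breaks. The two neutral molecules on the left become a cation and a bromide anion on the right.

What should the structures alone say about the barrier? The forecaster reasoned that a primary carbon with an unbranched tail would offer little hindrance. It reasoned that bromide would be a good leaving group. The forecaster thought the acetyl group would pull electron density out of the ring and make the lone pair on N4 less available. The forecaster expected a barrier above the one it guessed for pyridine itself with a primary bromide.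

And what should the whole step release? The forecaster judged that the carbon-bromine bond would be weaker than the carbon-nitrogen bond. It reasoned that charge separation would cost energy and that the acetyl group would destabilize the pyridinium product. The forecaster expected a step running downhill, and it expected the electron-poor ring to make the energy less negative.

How high is the climb in the calculation? The level is ωB97M-V/def2-TZVP//B3LYP-D3(BJ)/ma-def2-SVP (with p functions on hydrogen) in a conductor-like polarizable continuum model of acetonitrile, the energies are given in electronic energy and a barrier is counted from the separated molecules, unless something else is named; the geometries were optimised in that medium too. The calculation finds a barrier of 16.5 kcal/mol above the separated molecules, in electronic energy at ωB97M-V/def2-TZVP//B3LYP-D3(BJ)/ma-def2-SVP (with p functions on hydrogen) in a conductor-like polarizable continuum model of acetonitrile. The blind forecast of 24.0 kcal/mol for the barrier in electronic energy above the separated molecules at ωB97M-V/def2-TZVP//B3LYP-D3(BJ)/ma-def2-SVP (with p functions on hydrogen) in a conductor-like polarizable continuum model of acetonitrile turned out 7.5 kcal/mol too high.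

Where does the count begin? The two partners also form a complex, a minimum at the reactant end of the path, and this gives a second zero. From it the climb comes to a barrier of 21.2 kcal/mol above the complex of the two partners, in electronic energy at ωB97M-V/def2-TZVP//B3LYP-D3(BJ)/ma-def2-SVP (with p functions on hydrogen) in a conductor-like polarizable continuum model of acetonitrile.

How far apart do the two zeros lie at the level of the geometries? Counted from the complex of the two partners the barrier in electronic energy at B3LYP-D3(BJ)/ma-def2-SVP (with p functions on hydrogen) in a conductor-like polarizable continuum model of acetonitrile is 5.8 kcal/mol higher than counted from the separated molecules. The depth of the complex is no sharp number here: in a double-zeta basis close partners borrow each other's basis functions, and that lowers both the complex and the transition state by a few kcal/mol against the separated molecules.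

What happens to the barrier when only the level of theory is changed? Keeping the structures of the saddle point and of the minima on both sides as B3LYP-D3(BJ)/ma-def2-SVP (with p functions on hydrogen) gave them, the barrier in electronic energy above the separated molecules in a conductor-like polarizable continuum model of acetonitrile is 11.0 kcal/mol at B3LYP-D3(BJ)/ma-def2-SVP (with p functions on hydrogen), 17.3 kcal/mol at M06-2X/def2-TZVP, 16.9 kcal/mol at ωB97X-D/def2-TZVP and 16.5 kcal/mol at ωB97M-V/def2-TZVP.

Where does the step lead? The path ends with a reaction energy of -17.4 kcal/mol between the minima at the two ends of the path, in electronic energy at ωB97M-V/def2-TZVP//B3LYP-D3(BJ)/ma-def2-SVP (with p functions on hydrogen) in a conductor-like polarizable continuum model of acetonitrile. The geometries' own level gives a reaction energy of -20.7 kcal/mol between the minima at the two ends of the path, in electronic energy at B3LYP-D3(BJ)/ma-def2-SVP (with p functions on hydrogen) in a conductor-like polarizable continuum model of acetonitrile. The separate molecules show a reaction energy of -16.2 kcal/mol between the separate, relaxed molecules of the two sides, in electronic energy at ωB97M-V/def2-TZVP//B3LYP-D3(BJ)/ma-def2-SVP (with p functions on hydrogen) in a conductor-like polarizable continuum model of acetonitrile. The blind forecast of -9.0 kcal/mol for the reaction energy in electronic energy between the separate, relaxed molecules of the two sides at ωB97M-V/def2-TZVP//B3LYP-D3(BJ)/ma-def2-SVP (with p functions on hydrogen) in a conductor-like polarizable continuum model of acetonitrile turned out 7.2 kcal/mol too high.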